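Notes to self on the ethyl shift in `C[N:6](C)[C:5](O)(O)[O:2][CH2:9]C`, giving `O[C:5](O)=[O:2]` and `C[N:6](C)[CH2:9]C`.

On seeing the structures, the forecaster thought of an alkyl transfer inside one molecule. The forecaster pictured the reacting atoms N6, C5, O2 and C9 as a ring of four at the transition state. In such a ring the nitrogen lone pair would have to approach C9 from the same side as the departing oxygen, and the forecaster judged that a poor arrangement for substitution at a saturated carbon. The forecaster also thought the angles at C5 and C9 would suffer in so small a ring. From this it expected a high barrier. Some relief was expected from the substituents. The forecaster reasoned that the two hydroxyl groups on C5 would help a carbonyl to form there, so that the nitrogen should come off easily. The forecaster reasoned that C9 is a primary carbon with only a methyl group beside it, and that the transferring carbon should therefore be easy to reach. The forecaster thought the products were well off, so that the barrier should be pulled down somewhat. For the geometry the forecaster pictured C9 sitting between N6 and O2, with both contacts expected to be long and partial. The forecaster assumed that bond making and bond breaking would be balanced, and it concluded that the transition state should be central.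

What the drawn structures say for themselves: C9-N6 forms, C9-O2 breaks and N6-C5 breaks. C5-O2 is drawn single in the reactant and double in the carbonic acid product.

The RGD1 data set reports no path followed from this saddle point at a DFT level; it assigned the saddle point to this reaction with a trained classifier. The saddle point and the energies are the set's: electronic energies at B3LYP-D3/TZVP in the gas phase, each side as the set optimised it, each molecule on its own. Ours, at B3LYP-D3(BJ)/def2-SVP on the set's geometries, are the bond orders (Wiberg, IAO basis) and the IAO charges.

I take the geometry at C9 to begin with. The optimised saddle point has C9-N6 measuring 2.24 Å at the transition state. On that new contact, the forecast of 2.10 Å for C9-N6 came out 0.14 Å too short, which counts as a hit. On the oxygen side of C9, the same structure shows C9-O2 measuring 2.16 Å. The forecast of 2.05 Å for C9-O2 came out 0.11 Å too short, which counts as a hit. The third changing bond comes out with N6-C5 measuring 1.50 Å.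

Now the bond orders, which say what those lengths mean. At C9 the analysis gives a bond order of 0.37 for C9-N6 and a bond order of 0.36 for C9-O2. Around C5 I find a bond order of 0.86 for N6-C5 and a bond order of 1.18 for C5-O2. Worth noting side by side: the bond order of C9-O2 at the transition state, 0.36, is smaller than that of N6-C5, 0.86.

Converted into shares of each bond's change: C9-O2 stands at 61% of its change in bond order at the transition state, and C9-N6 stands at 36% of its change in bond order. For the nitrogen's old bond, N6-C5 stands at 13% of its change in bond order. On average the three forming and breaking bonds stand at 37% of their change in bond order. For the three bonds as a set, the analysis also has a synchronicity of 0.67 at the transition state. As for where the saddle point sits between the two sides, the blind forecast that the transition state would be central does not hold: the transition state is early.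

Energies come next. The calculation finds a reaction energy of 2.2 kcal/mol. The guess that the products were well off does not hold at this level: as separate molecules they lie slightly above the reactant. For the way back there is a reverse barrier above the separate products that comes to 55.9 kcal/mol. In the forward direction the data set has a barrier of 58.1 kcal/mol above the reactant. Against that figure, the blind forecast of 42.0 kcal/mol for the barrier came out 16.1 kcal/mol too low.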